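Study note on one step: `c1c(N([C:3]([O:9][C:2]([CH3:1])(C)C)=[O:5])C2=C(Cl)C(c3c(C2=O)cncn3)=O)ccc(OCC)c1>>O=C1C(=C(C(=O)c2cncnc21)N([C:3](=[O:9])[OH:5])c1ccc(cc1)OCC)Cl.C[C:2](C)=[CH2:1]`.

The forecaster pictured O5 pulling H1 off C1 as O9-C2 broke in one cyclic act. The reaction is a loss of isobutene from a tert-butyl carbamate. In the reactant, C3 carries O5 as its carbonyl oxygen and O9 as the link to the tert-butyl carbon C2, and C1 is one of the methyl carbons on C2. From the drawing, O5-H1 forms while O9-C2 and C1-H1 break; C3-O5 falls to a single bond, C3-O9 becomes double, and C2-C1 becomes a double bond. The nitrogen on C3 also bears an ethoxyphenyl ring and a chlorine-bearing ring with two carbonyl groups, and that ring is fused to a ring with two nitrogens.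

The forecaster reasoned that a tertiary C2 could carry considerable positive charge. It expected O9-C2 cleavage to run ahead of proton transfer for that reason. The forecaster pictured the transition state as a tert-butyl cation tightly paired with a carbamate anion, with a methyl group of the cation giving its proton to O5.

Next, the forecaster argued that the chlorinated ring would withdraw electrons strongly and compete for the nitrogen lone pair. That should make the carbamate fragment a better leaving group and should lower the barrier below that of a simple alkyl carbamate. The forecaster reasoned that the same withdrawal would make O5 somewhat less basic, and it thought this would partly offset the gain. It judged the ethoxyphenyl group to have only a small effect. In the gas phase nothing would stabilise the charge separation, so the forecaster expected the barrier to remain high.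

For the geometry, the forecaster expected O9-C2 to be greatly stretched, reflecting advanced ionization. The forecaster assumed the proton transfer would come late and follow the heterolysis. It thought H1 would be about evenly shared between C1 and O5.

A neural network potential named OrbMol v2 yielded both energies and geometries. The potential mimics ωB97M-V/def2-TZVPD. Every electronic energy includes a correction from a small network taught on related steps at the potential's target DFT level. Gas-phase electronic energy is meant, counted from the minimum at the start of the path. How high is the step? The computation returns an activation barrier of 40.0 kcal/mol. The blind forecast of 36.0 kcal/mol for the barrier lies 4.0 kcal/mol under the calculated value. Next comes a reaction energy of 11.7 kcal/mol from start to end of the path, where the products lie together as one complex. One initial conformer stands behind the barrier.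

Now the bonds. GFN2-xTB provided the bond orders, of Wiberg's kind. Around C3 the transition state carries C3-O5 with a bond order of 1.35 in the transition structure and C3-O9 with a bond order of 1.49. In the isobutene unit the same structure has C2-C1 with a bond order of 1.37. The three bonds drawn as forming or breaking appear as C1-H1 with a bond order of 0.55, O5-H1 with a bond order of 0.27 and O9-C2 with a bond order of 0.16. By these bond orders H1 is held more by C1 than by O5, whereas the forecaster had expected about even sharing.

Lengths now. The reactant has O9-C2 at 1.47 Å at the start of the path, and the transition state has O9-C2 at 2.24 Å at the transition state. The guess of 2.35 Å for O9-C2 is 0.11 Å longer than the calculated value. On the carbon side of H1 there is C1-H1 measuring 1.09 Å at the reactant end of the path, set beside C1-H1 of length 1.25 Å in the transition structure. On the oxygen side, the product holds O5-H1 measuring 0.98 Å at the end of the path, and the transition state holds O5-H1 measuring 1.42 Å at the saddle. The guess of 1.30 Å for O5-H1 is 0.12 Å shorter than the calculated value. Zero-point energy is missing from the electronic energies, while a hydrogen moves in this step.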